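`CC[S:4][Si:5]C.C[SiH3:3]`

The forecaster thought first of Si5, a divalent silicon with an empty orbital and a filled lone pair. What is that silicon drawn to meet? The whole step stands as `CC[S:4][Si:5]C.C[SiH3:3]>>CC[S:4][Si@@H:5](C)[SiH2:3]C`. As drawn, from left to right, this step is an insertion of a silylene into the Si-H bond of a hydrosilane. The silylene in this step bears a group bonded through sulfur on its silicon. To keep the two molecules apart by name: partner A is `CC[S:4][Si:5]C`, which bears S4 and Si5, and partner B is `C[SiH3:3]`, which bears H3 and Si3. Read off the drawing, Si5-Si3 and Si5-H3 form and Si3-H3 breaks, while Si5 keeps its sulfur group and its methyl group.

What could a reader of structures say from this alone? The forecaster pictured the empty orbital on Si5 drawing on the Si3-H3 bond, with H3 bridging toward Si5. Si5-Si3 was expected to stay long at the transition state, and Si5-H3 was expected to be well developed there. The forecaster reasoned that the sulfur group would donate into the empty orbital and would raise the barrier. It reasoned that a weak and polarizable Si3-H3 bond should leave the silylene reactive all the same. The forecaster judged the step strongly exothermic, with two new bonds for one broken. The forecaster concluded that the transition state should therefore be early. Si5-H3 would stop short of a final bond there, and Si5-Si3 would remain well beyond a formed one.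

Each of these claims needs its own test. How high is the barrier? The convention has to be fixed: barriers are counted from the separated molecules; unless something else is named they are given in electronic energy, in the gas phase, at ωB97X-D/def2-TZVP//B3LYP-D3(BJ)/def2-SVP. The calculation gives a barrier in electronic energy above the separated molecules at ωB97X-D/def2-TZVP//B3LYP-D3(BJ)/def2-SVP in the gas phase that comes to 6.2 kcal/mol. The blind forecast of 12.0 kcal/mol for the barrier in electronic energy above the separated molecules at ωB97X-D/def2-TZVP//B3LYP-D3(BJ)/def2-SVP in the gas phase lies 5.8 kcal/mol over the calculated value. What lies at the other end of the path? The step as a whole carries a -40.0 kcal/mol reaction energy in electronic energy between the separate, relaxed molecules of the two sides at ωB97X-D/def2-TZVP//B3LYP-D3(BJ)/def2-SVP in the gas phase.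

Is the stationary point a genuine saddle? It has a single imaginary frequency of 322i cm-1. And what moves in that mode? Si3-H3 makes up 61% of the stretching of the three forming and breaking bonds in the imaginary mode, and Si5-H3 makes up 27% of the stretching of the three forming and breaking bonds in the imaginary mode. Si5-Si3 makes up 12% of the stretching of the three forming and breaking bonds in the imaginary mode.

A distance means something only beside a yardstick. For Si5-Si3 the optimised structures supply Si5-Si3 at 2.36 Å at the product end of the path, and beside it Si5-Si3 at 2.43 Å at the transition state. The forecast of 2.85 Å for Si5-Si3 is 0.42 Å longer than the calculated value. The same question goes to Si5-H3, where the path supplies Si5-H3 at 1.49 Å at the product end of the path, and beside it Si5-H3 at 1.69 Å at the transition state. The forecast of 1.75 Å for Si5-H3 is 0.06 Å longer than the calculated value and counts as a hit. That leaves Si3-H3, with Si3-H3 at 1.50 Å at the reactant end of the path and Si3-H3 at 1.72 Å at the transition state.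

Do the frontier orbitals single out one pairing of the partners? The gap from the HOMO of partner A to the LUMO of partner B at B3LYP-D3(BJ)/def2-SVP, 7.0 eV, and the gap from the HOMO of partner B to the LUMO of partner A at B3LYP-D3(BJ)/def2-SVP, 7.0 eV, are about the same.

Distances say nothing of the electrons, and two further measures are needed. By bond order is meant the Wiberg bond order in the IAO basis, by charge the IAO charge, at B3LYP-D3(BJ)/def2-SVP. Does charge pass between the molecules? Partner A has taken up 0.11 e of charge at the transition state, and partner B has given up 0.11 e of charge at the transition state. The migrating hydrogen carries -0.13 e on H3 at the reactant end of the path and -0.06 e on H3 at the transition state.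

How far has each bond come? The saddle point carries a bond order of 0.60 for Si5-Si3, a bond order of 0.56 for Si5-H3 and a bond order of 0.39 for Si3-H3. The sulfur side of Si5 has a bond order of 1.00 for S4-Si5. Measured against the whole path, Si5-Si3 stands at 62% of its change in bond order. Likewise, Si5-H3 stands at 58% of its change in bond order. Si3-H3 stands at 58% of its change in bond order. At the transition state, Si5-H3 and Si3-H3 are about equally far along. Across all three, on average the three forming and breaking bonds stand at 60% of their change in bond order at the transition state. One figure puts them side by side: a synchronicity of 0.98 at the transition state. Along the path the bonds change in one stage.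

That leaves the look of the transition state. The blind forecast that the transition state would be early does not hold: this is a central transition state.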